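Let us put on the board what the forecaster could see, and what stayed hidden from it. It had the reactant `N/[CH:3]=[CH:4]\N[CH:6]=[C:9]=O`, the product `N[C@@H:3]1[C:9](=O)[C@@H:6]2N[C@@H:4]21`, the bonds that change, and the question. It had no energy, no distance and no bond order from any calculation.

We read the drawings ourselves for a moment. The reactant is an open chain. An amino group stands on C3, and C3 is drawn with a double bond to C4. C4 carries a nitrogen, and that nitrogen leads on to C6. C6 is drawn with a double bond to C9, and C9 carries the oxygen. In the product C3-C9 forms and C6-C4 forms. The drawn product has a four-membered ring of C3, C9, C6 and C4, with the carbonyl group at C9. It also has a three-membered ring of C6, C4 and the bridging nitrogen, fused along the new bond between those two carbons.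

Now the forecast. The forecaster reasoned, mistakenly, that the amino group on C3 would push electron density onto C3; that group donates to C4, and it is the nitrogen on C4 that donates to C3. The forecaster thought that C9 would be the electrophilic site, so that the bond between C3 and C9 should be the advanced one at the saddle point. The forecaster argued that C6-C4 has two rings to close, and it expected that bond to trail with a clearly greater separation. On the barrier, the forecaster judged that the amino push and the short tether should help. It reasoned that building the fused bicyclic frame should cost energy on the way up, so it expected a middling height. With one bond partway made and the other scarcely engaged, the forecaster concluded that the saddle point should sit midway along the path.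

We turn to the geometry. At the saddle point the reacting atoms form a ring of four atoms, and the optimised structure has a C3-C9 distance of 1.73 Å at the transition state. For this contact, the forecast of 2.10 Å for C3-C9 came out 0.37 Å too long. Across the ring we find a C6-C4 distance of 2.01 Å. The forecast of 2.60 Å for C6-C4 came out 0.59 Å too long. For reference, the finished ring shows a C3-C9 distance of 1.57 Å at the product end of the path and a C6-C4 distance of 1.52 Å.

How high is the climb? Before we write an energy on the board we fix the convention: barriers are counted from the minimum at the reactant end of the path; unless something else is named they are given in electronic energy, in the gas phase, at ωB97M-V/def2-TZVP//B3LYP-D3(BJ)/def2-SVP. The calculation gives a 35.4 kcal/mol barrier in electronic energy above the minimum at the reactant end of the path at ωB97M-V/def2-TZVP//B3LYP-D3(BJ)/def2-SVP in the gas phase. On that height, the blind forecast of 24.0 kcal/mol for the barrier in electronic energy above the minimum at the reactant end of the path at ωB97M-V/def2-TZVP//B3LYP-D3(BJ)/def2-SVP in the gas phase came out 11.4 kcal/mol too low. The other end of the path is reached with a reaction energy in electronic energy between the minima at the two ends of the path at ωB97M-V/def2-TZVP//B3LYP-D3(BJ)/def2-SVP in the gas phase that comes to 5.0 kcal/mol.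

What remains is the progress of the two forming bonds. We write one further convention on the board: charges are IAO charges and bond orders are Wiberg bond orders in the IAO basis, at B3LYP-D3(BJ)/def2-SVP. In these terms, C3-C9 has covered 74% of the way to its product bond order at the transition state, and C6-C4 has covered 36% of the way to its product bond order. Over the pair, on average the two forming bonds stand at 55% of their change in bond order. As to where the saddle point lies along the path, the blind forecast that the transition state would be central holds: the transition state is central.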